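In `CC(=O)[N-:2]/[N+:6](C)=[N:4]/C.CO/[CH:8]=[CH:3]/C>>CO[C@@H:8]1[N:2](C(C)=O)[N:6](C)[N:4](C)[C@H:3]1C` the bonds that have to be made are N4-C3 and N2-C8, and the bonds that must give up their double-bond character are N4-N6 and C3-C8. The step drawn here, read from left to right, is a 1,3-dipolar cycloaddition of an azimine to an alkene. The azimine, `CC(=O)[N-:2]/[N+:6](C)=[N:4]/C`, is an open chain of three nitrogen atoms. N2 carries the formal negative charge and an acetyl group; N6, the central atom, carries the formal positive charge and a methyl group; N4 carries a methyl group and is joined to N6 by the double bond of the chain. N6-N2 is drawn as a single bond in the azimine and in the product alike. The alkene, `CO/[CH:8]=[CH:3]/C`, has two different ends: C8 bears a methoxy group and one hydrogen, and C3 bears a methyl group and one hydrogen. As drawn, the methoxy and methyl groups stand trans across C3-C8. The reacting ends of the azimine are its outer atoms, N2 and N4. The pairing as drawn joins N2, the atom with the acetyl group, to C8, the atom with the methoxy group, and N4 to C3. N4-N6 drops to a single bond, and C3-C8 drops to a single bond. At the saddle point the reacting atoms form a ring of five atoms, and the transition state is exo. Endo and exo go by the alkene's methyl group here, and not by its ether group. New in the product, `CO[C@H:8]1[C@H:3](C)[N:4](C)[N:6](C)[N:2]1C(C)=O`, is an uncharged five-membered ring of C8, N2, N6, N4 and C3, in which C8 bears the methoxy group, C3 the methyl group, and each of the three nitrogen atoms its original substituent; C8 and C3 are now stereocentres. Geometries from B3LYP-D3(BJ)/def2-SVP; on them electronic energies in the gas phase, barriers from the complex of the two partners. At B3LYP-D3(BJ)/def2-SVP the saddle point lies 0.6 kcal/mol below the separated molecules and above the complex to which they first bind, 10.3 kcal/mol below them: the barriers here count from that complex. One caution: in a basis of this size each partner borrows the other's basis functions once the two are close, which lowers the complex and the transition state by a few kcal/mol against the separated molecules (basis-set superposition). At B3LYP-D3(BJ)/def2-SVP this step's barrier is 9.7 kcal/mol, at B3LYP-D3(BJ)/def2-TZVP 12.2 kcal/mol: a move by +2.5 kcal/mol. Among the 186 steps of its class computed alike the median move is +2.9 kcal/mol; between +2.0 kcal/mol and +3.9 kcal/mol lie eight of ten: this step lies inside that span. In eight of ten or more of these steps the class's median, added to the barrier at B3LYP-D3(BJ)/def2-SVP, gave the barrier at B3LYP-D3(BJ)/def2-TZVP to within 1.0 kcal/mol: on a next step of the class computed alike allow for that much. For this step too the sum came within the allowance: 12.6 kcal/mol, 0.4 kcal/mol from its barrier at B3LYP-D3(BJ)/def2-TZVP; with nothing added the two barriers lie 2.5 kcal/mol apart; this step is itself among the 186 steps counted.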